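The question is what path leads from `C/N=[N+](\C)[N-]C` and `C=C` to the ring `CN1CCN(C)N1C`, and how high its barrier stands.

At the reactant end of the path stand two molecules. The first, `C/[N:1]=[N+:4](\C)[N-:8]C`, is an open chain of three nitrogens, N1, N4 and N8, each carrying one methyl group. N1 is joined to N4 by a double bond and N4 to N8 by a single bond; N4 bears the formal positive charge and N8 the formal negative one. The other molecule, `[CH2:3]=[CH2:9]`, consists of two methylene ends, C3 and C9, joined by a double bond.

The product names the atoms that must join. In `C[N:1]1[N:4](C)[N:8](C)[CH2:9][CH2:3]1` a five-membered ring runs through N1, N4, N8, C9 and C3, each nitrogen keeps its methyl group, and no formal charge remains. Two bonds form, N1-C3 and N8-C9. N1-N4 drops to a single bond, and C3-C9 drops to a single bond. N4-N8 is drawn as a single bond on both sides.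

Three things are open. Where on the path does the transition state lie? How high is the barrier? Do N1-C3 and N8-C9 change together or one after the other?

The two new bonds are followed through their lengths, and by bond order is meant the Wiberg bond order in the IAO basis, by charge the IAO charge. For the energies, the level is B3LYP-D3(BJ)/def2-SVP in the gas phase and the energies are given in electronic energy, unless something else is named; a barrier is counted from the complex of the two partners.

On the climb, the eye goes to the two gaps between the chain ends and the carbons. 24% into the stretch of the path in which the bonds change, the electronic energy at B3LYP-D3(BJ)/def2-SVP in the gas phase stands at 13.7 kcal/mol above the complex of the two partners; N1-C3 is 2.39 Å long (bond order 0.14), N8-C9 is 2.45 Å long (0.13).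

Next in view is the top of the climb, where the reacting atoms form a ring of five atoms. The transition state lies at 51% of the stretch of the path in which the bonds change, and judged by how far the bond changes have come, the transition state is central.

How high is this saddle point? The calculation finds a barrier in electronic energy above the complex of the two partners at B3LYP-D3(BJ)/def2-SVP in the gas phase that comes to 20.1 kcal/mol. Beside it stands a barrier in electronic energy above the complex of the two partners at ωB97M-V/def2-TZVP//B3LYP-D3(BJ)/def2-SVP in the gas phase that comes to 22.3 kcal/mol.

Now the two new bonds can be set side by side at the saddle point. N1-C3 and N8-C9 are about equally far along at the transition state. As for the sequence, along the path N1-C3 and N8-C9 change together. In detail, N1-C3 is half changed at 57% of the stretch of the path in which the bonds change, and N8-C9 is half changed at 57% of that stretch.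

What remains is the product end of the path, where the ring through N1, N4, N8, C9 and C3 is complete. 99% into the stretch of the path in which the bonds change, the electronic energy at B3LYP-D3(BJ)/def2-SVP in the gas phase stands at 16.0 kcal/mol below the complex of the two partners; N1-C3 is 1.57 Å long (bond order 0.94), N8-C9 is 1.58 Å long (0.94).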